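`C[C:7](C)=[C:6](N)/[C:2](O)=[CH:1]\N`

The ring to keep in mind has four atoms at the saddle point: C7, C6, C2 and C1. The step as drawn is `C[C:7](C)=[C:6](N)/[C:2](O)=[CH:1]\N>>C[C:7]1(C)[C:6](N)=[C:2](O)[CH:1]1N`. Reading the left side along the chain: C7 carries the two methyl groups and is double-bonded to C6, which bears an amino group. C6 is joined to C2, which bears a hydroxyl group and is double-bonded to C1, and C1 bears the second amino group. On the right, C7 and C1 are joined. C7-C1 is the new bond. C2-C6 rises to a double bond. C2-C1 drops to a single bond, and C6-C7 drops to a single bond.

The saddle point and the minima on both sides were optimised at B3LYP-D3(BJ)/def2-SVP. Every other level here is a single point on those geometries. Open for me: how high is the barrier, how far does its number differ from level to level, and what separates the two ends of the path? Convention for these notes: barriers are counted from the minimum at the reactant end of the path; unless something else is named they are given in electronic energy, in the gas phase, at B3LYP-D3(BJ)/def2-SVP.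

Shifts come before the barriers themselves. Starting with the first single point, in electronic energy in the gas phase, the change from B3LYP-D3(BJ)/def2-SVP to M06-2X/def2-TZVP//B3LYP-D3(BJ)/def2-SVP raises the barrier, counted from the minimum at the reactant end of the path, by 4.6 kcal/mol. For the second single point, in electronic energy in the gas phase, the change from B3LYP-D3(BJ)/def2-SVP to ωB97M-V/def2-TZVP//B3LYP-D3(BJ)/def2-SVP raises the barrier, counted from the minimum at the reactant end of the path, by 2.8 kcal/mol.

Now the barriers, reference number first. The calculation puts this step at a barrier of 42.9 kcal/mol in electronic energy above the minimum at the reactant end of the path at B3LYP-D3(BJ)/def2-SVP in the gas phase. The first single point comes out with a barrier of 47.5 kcal/mol in electronic energy above the minimum at the reactant end of the path at M06-2X/def2-TZVP//B3LYP-D3(BJ)/def2-SVP in the gas phase. The second single point carries a barrier of 45.7 kcal/mol in electronic energy above the minimum at the reactant end of the path at ωB97M-V/def2-TZVP//B3LYP-D3(BJ)/def2-SVP in the gas phase.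

Last question, the two ends of the path, in the same order. Between them the reference number is a 7.0 kcal/mol reaction energy in electronic energy between the minima at the two ends of the path at B3LYP-D3(BJ)/def2-SVP in the gas phase. The first single point gives a 5.3 kcal/mol reaction energy in electronic energy between the minima at the two ends of the path at M06-2X/def2-TZVP//B3LYP-D3(BJ)/def2-SVP in the gas phase. The second comes out with a 2.9 kcal/mol reaction energy in electronic energy between the minima at the two ends of the path at ωB97M-V/def2-TZVP//B3LYP-D3(BJ)/def2-SVP in the gas phase.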